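The question is which bonds change in the step below, between which atoms, and what its barrier says about a next step of the same class. Read from the drawing, the step is `C/[N:3]=[C:8](\c1ccco1)[N-:5][N+:2]#[C:1]c1ccccc1>>C[n:3]1[c:8](-c2ccco2)[n:5][n:2][c:1]1-c1ccccc1`, with a phenyl group on C1, a furan ring on C8, bound through the carbon next to its oxygen, and a methyl group on N3. As drawn, from left to right, this step is a ring closure of an N-imidoyl nitrile imine to a 4H-1,2,4-triazole.

The reactant is an open chain of five atoms in the sequence C1, N2, N5, C8, N3, and its two ends carry the phenyl and methyl groups. C1 is triply bonded to N2, which carries a formal positive charge. N5 carries a formal negative charge and stands between N2 and C8. C8 is doubly bonded to N3. C1 and N3 have no bond between them in the reactant.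

In the product, the new bond C1-N3 closes a five-membered ring of three nitrogens and two carbons, and the formal charges are gone. Written with alternating bonds, the ring has C1-N2 as a double bond in place of the triple one, N5-C8 rises to a double bond, and C8-N3 drops to a single bond. C1 now bears its phenyl group and two ring nitrogens, and N3 bears its methyl group and both ring carbons.

Both barriers are electronic energies in the gas phase, counted from the reactant at its lowest located minimum, on geometries from B3LYP-D3(BJ)/def2-SVP. -1.6 kcal/mol: by so much this step's barrier moves from B3LYP/def2-SVP, 5.9 kcal/mol, to B3LYP-D3(BJ)/def2-SVP, 4.3 kcal/mol. For that change the class's median is -1.5 kcal/mol over 65 steps computed alike; eight of ten lie between -1.7 kcal/mol and -1.1 kcal/mol; this step lies inside that span. What carries over to a next step computed alike is the barrier at B3LYP/def2-SVP plus the class's median, with an allowance of 0.4 kcal/mol, as an estimate of the barrier at B3LYP-D3(BJ)/def2-SVP: eight of ten or more of the steps counted came within the allowance. With nothing added this step's barriers at B3LYP/def2-SVP and at B3LYP-D3(BJ)/def2-SVP lie 1.6 kcal/mol apart; the sum with the median is 4.4 kcal/mol, 0.1 kcal/mol the distance left: within the allowance. None of the 65 steps counted is this step.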